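`C[Si:1](C)(C)[C@@H:4]1[CH:6]=[CH:2][CH:8]=[C:5]1c1ccco1`

How high is the barrier when the trimethylsilyl group moves from C4 to C5 on this furyl-substituted ring, and what does the transition state look like?

Let us begin with what the forecaster could see, and what it could not. It had the step drawn as `C[Si:1](C)(C)[C@@H:4]1[CH:6]=[CH:2][CH:8]=[C:5]1c1ccco1>>C[Si:1](C)(C)[C@:5]1(c2ccco2)[CH:4]=[CH:6][CH:2]=[CH:8]1`, along with the list of bonds that change, the level and the medium. It had no number from the calculation. Read the drawing with me. The ring has five atoms: C4, C6, C2, C8 and C5. In the reactant, C4 carries a hydrogen and the silicon, while C5 carries the furyl group. The ring double bonds are C6-C2 and C8-C5. In the product, C5 carries both the silicon and the furyl group. Si1-C4 breaks and Si1-C5 forms. C4-C6 and C8-C2 rise to double bonds, while C5-C8 and C2-C6 drop to single bonds.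

The forecaster reasoned that silicon could bridge C4 and C5 with long partial bonds. It reasoned that reorganising the diene would cost little. The furyl group on C5 would lose its conjugation with the ring diene, and the product should therefore lie above the reactant. The forecaster concluded that the transition state would be late, since the step should be uphill. Both silicon-carbon distances would be stretched beyond a normal single bond, with Si1-C4 a bit longer than Si1-C5. The forecaster guessed a figure for the barrier and one for each distance.

Now to the calculation, beginning with the path itself. The path has a single stage. Next, the energy. What follows is electronic energy at ωB97M-V/def2-TZVP on geometries from B3LYP-D3(BJ)/def2-SVP in the gas phase wherever nothing else is named, with each barrier counted from the minimum at the reactant end of the path. Keeping the structures of the saddle point and of the minima on both sides as B3LYP-D3(BJ)/def2-SVP gave them, the barrier in electronic energy above the minimum at the reactant end of the path in the gas phase is 17.4 kcal/mol at B3LYP-D3(BJ)/def2-SVP, 17.8 kcal/mol at B3LYP-D3(BJ)/6-31G(d), 17.9 kcal/mol at B3LYP-D3(BJ)/def2-TZVP, 14.9 kcal/mol at M06-2X/6-31G(d) and 15.4 kcal/mol at ωB97M-V/def2-TZVP. The blind forecast of 16.0 kcal/mol for the barrier in electronic energy above the minimum at the reactant end of the path at ωB97M-V/def2-TZVP//B3LYP-D3(BJ)/def2-SVP in the gas phase lies 0.6 kcal/mol over the calculated value and counts as a hit. For the step as a whole, the calculation gives a 5.3 kcal/mol reaction energy in electronic energy between the minima at the two ends of the path at ωB97M-V/def2-TZVP//B3LYP-D3(BJ)/def2-SVP in the gas phase.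

Let us follow the silicon next. The optimised structures open with Si1-C4 measuring 1.95 Å at the reactant end of the path and close with Si1-C5 measuring 1.98 Å at the product end of the path. The saddle point has Si1-C5 measuring 2.24 Å at the transition state. The forecast of 2.36 Å for Si1-C5 is 0.12 Å longer than the calculated value and counts as a hit. For the breaking bond, the same structure has Si1-C4 measuring 2.25 Å. The forecast of 2.42 Å for Si1-C4 is 0.17 Å longer than the calculated value. Si1-C5 at the transition state, 2.24 Å, and Si1-C4, 2.25 Å, are about the same.

You may also ask how the electrons and the bonds stand at that point. The charges are IAO charges and the bond orders are of Wiberg's kind, in the IAO basis, at B3LYP-D3(BJ)/def2-SVP. On C4 the calculation has a charge of -0.36 e on C4 at the reactant end of the path, and then a charge of -0.24 e on C4 at the transition state. On C5 it has a charge of -0.02 e on C5 at the reactant end of the path, and then a charge of -0.11 e on C5 at the transition state. The two silicon bonds stand at an Si1-C5 bond order of 0.35 and an Si1-C4 bond order of 0.35. Around the ring, the saddle point carries a C4-C6 bond order of 1.38 and a C8-C2 bond order of 1.47. Two other ring bonds show a C5-C8 bond order of 1.28 and a C2-C6 bond order of 1.41. Along the path Si1-C4 and Si1-C5 change together. Si1-C5 has covered 49% of the way to its product bond order at the transition state, and Si1-C4 has covered 55% of the way to its product bond order. On average the two forming and breaking bonds stand at 52% of their change in bond order, and the structure has a synchronicity of 0.94 at the transition state. The blind forecast that the transition state would be late does not hold: this is a central transition state.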